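`Cl[C:5]#[N+:9][N-:3]c1ccccc1.C[C:1](CC(F)(F)F)=[O:6]`

Chlorine sits on C5 and a phenyl ring on N3, the two ends of the three-atom chain in `Cl[C:5]#[N+:9][N-:3]c1ccccc1`, while a methyl group and a methylene carrying a trifluoromethyl group sit on C1, the carbonyl carbon of the ketone `C[C:1](CC(F)(F)F)=[O:6]`. The whole step as drawn is `Cl[C:5]#[N+:9][N-:3]c1ccccc1.C[C:1](CC(F)(F)F)=[O:6]>>C[C@:1]1(CC(F)(F)F)[N:3](c2ccccc2)[N:9]=[C:5](Cl)[O:6]1`.

The step drawn here, read from left to right, is a 1,3-dipolar cycloaddition of a nitrile imine to a carbonyl group.

In the chain, C5 is triple-bonded to N9 and N9 is single-bonded to N3, with a formal plus charge on N9 and a formal minus charge on N3. The ketone brings the double bond between C1 and O6. The product side holds one molecule, `C[C@:1]1(CC(F)(F)F)[N:3](c2ccccc2)[N:9]=[C:5](Cl)[O:6]1`, with a ring of five atoms: C1, N3, N9, C5 and O6 in that order, with O6 closing back onto C1. Two bonds are new. In C5-O6 the ketone oxygen is joined to the carbon bearing chlorine, and in N3-C1 the ketone carbon is joined to the nitrogen bearing the phenyl ring. No bond breaks outright. O6-C1 drops to a single bond, and C5-N9 is drawn as a double bond on the product side. The product is drawn with no formal charges. C1 carries four different groups in the product, namely the methyl group, the trifluoromethyl-bearing methylene, N3 and O6, and the drawing gives one definite configuration at that centre.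

A reaction energy is the difference between the separate, relaxed molecules of the two sides; the geometries come from B3LYP-D3(BJ)/def2-SVP and stay the same at both levels; the energies are electronic, in the gas phase.

This step's reaction energy is -54.9 kcal/mol at M06-2X/def2-TZVP and -58.1 kcal/mol at ωB97M-V/def2-TZVP: a shift of -3.2 kcal/mol.

Within the class, over 80 counted steps, the same change of level shifts the reaction energy by -2.0 kcal/mol in the median, by -3.3 kcal/mol to -1.4 kcal/mol in eight of ten; this step, one of those counted, lies inside that span.

On a further step of the class, the reaction energy at ωB97M-V/def2-TZVP is estimated as the one at M06-2X/def2-TZVP less 2.0 kcal/mol, allowing 1.3 kcal/mol (how far that span reaches from its median); that margin is on the change of level alone; in this class the margin exceeds half of the median shift (1.3 kcal/mol against 2.0 kcal/mol): eight of ten counted steps shift the same way, by anything from -3.3 kcal/mol to -1.4 kcal/mol, so the rule gives the direction rather than the size.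

On this step: -54.9 kcal/mol less 2.0 kcal/mol gives -56.9 kcal/mol, against -58.1 kcal/mol at ωB97M-V/def2-TZVP; the two values lie 1.2 kcal/mol apart, inside the margin; the rule aside, 3.2 kcal/mol separates the value at M06-2X/def2-TZVP from the value at ωB97M-V/def2-TZVP.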